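What happens when the sulfide meets the alkyl bromide, and how high is the barrier of that step?

In `C[S:3]CC1CC1`, S3 carries a methyl group and a cyclopropylmethyl group. In `COC[CH2:1][Br:5]`, C1 carries Br5 and one methylene group, and that methylene group bears a methoxy group. The step as drawn is `C[S:3]CC1CC1.COC[CH2:1][Br:5]>>COC[CH2:1][S@+:3](C)CC1CC1.[Br-:5]`. S3-C1 must form and C1-Br5 must break. S3 then has three carbon neighbours and a formal positive charge, and Br5 stands alone as bromide. The step drawn here, read from left to right, is a bimolecular alkylation of a sulfide by an alkyl halide to a sulfonium salt.

From these structures one would expect the sulfur to attack C1 from the back side while bromide leaves. The forecaster reasoned that C1 would be open to attack on that side. The forecaster argued that the oxygen could give no help to an ionisation at C1, so the displacement should pass through a single saddle with no intermediate. The forecaster assumed that the forming and breaking bonds would change together, with neither one leading. The transition state should then sit in the centre of the path, with one bond partly made as the other is partly broken. A polar medium should stabilise the developing charges, and that should keep the barrier down.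

Now to the calculation, where energies are given in electronic energy at B3LYP-D3(BJ)/ma-def2-SVP (with p functions on hydrogen) in a conductor-like polarizable continuum model of acetonitrile, unless something else is named, and a barrier is counted from the complex of the two partners; the geometries were optimised in that medium too. The charges are IAO charges and the bond orders are of Wiberg's kind, in the IAO basis.

Take the distances from C1 to S3 and to Br5: at 24% of the stretch of the path in which the bonds change the electronic energy at B3LYP-D3(BJ)/ma-def2-SVP (with p functions on hydrogen) in a conductor-like polarizable continuum model of acetonitrile is 13.9 kcal/mol above the complex of the two partners, with S3-C1 at 2.76 Å (bond order 0.14), C1-Br5 at 2.29 Å (0.74). Where does the transition state lie? The transition state lies at 45% of the stretch of the path in which the bonds change. On its place along the bonds' change: the blind forecast that the transition state would be central holds: the two forming and breaking bonds have made 43% of their change in bond order at the transition state, on average: by that measure (under 40% early, over 60% late) it is central; where it lies on the way, in per cent of the stretch, is another measure.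

How high is the barrier? The calculation gives a barrier in electronic energy above the complex of the two partners at ωB97M-V/def2-TZVP//B3LYP-D3(BJ)/ma-def2-SVP (with p functions on hydrogen) in a conductor-like polarizable continuum model of acetonitrile that comes to 22.2 kcal/mol. Beside it stands a barrier in electronic energy above the complex of the two partners at B3LYP-D3(BJ)/ma-def2-SVP (with p functions on hydrogen) in a conductor-like polarizable continuum model of acetonitrile that comes to 16.9 kcal/mol. The blind forecast of 21.0 kcal/mol for the barrier in electronic energy above the complex of the two partners at B3LYP-D3(BJ)/ma-def2-SVP (with p functions on hydrogen) in a conductor-like polarizable continuum model of acetonitrile came out 4.1 kcal/mol too high.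

Bond by bond, C1-Br5 is half changed at 45% of the stretch of the path in which the bonds change, and S3-C1 is half changed at 56% of that stretch. The blind forecast that the two bonds would change together along the path has the numbers leaning against it: they put the breaking of C1-Br5 ahead of the forming of S3-C1, though not by enough on every measure for a firm call.

Turn then to S3-C1 and C1-Br5: at 50% of the stretch of the path in which the bonds change the electronic energy at B3LYP-D3(BJ)/ma-def2-SVP (with p functions on hydrogen) in a conductor-like polarizable continuum model of acetonitrile is 16.7 kcal/mol above the complex of the two partners, with S3-C1 at 2.49 Å (bond order 0.40), C1-Br5 at 2.54 Å (0.43). At 50% of that stretch the path is not yet at its end: the energy there lies 27.8 kcal/mol above the minimum at the product end of the path. The calculation finds a -11.1 kcal/mol reaction energy in electronic energy between the minima at the two ends of the path at B3LYP-D3(BJ)/ma-def2-SVP (with p functions on hydrogen) in a conductor-like polarizable continuum model of acetonitrile. As for the profile, the blind forecast that the path would run in one stage holds: the path runs in one stage.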